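`CC[C:3]#[N+:8][O-:9].CC[C:1]#[C:2]C`

An ethyl group sits on C3, the carbon end of the nitrile oxide `CC[C:3]#[N+:8][O-:9]`, where a triple bond joins C3 to N8; N8 carries a formal positive charge and O9, at the other end, a formal negative charge. The alkyne `CC[C:1]#[C:2]C` has an ethyl group on C1 and a methyl group on C2, and its two ends differ in that one respect. The product side holds one molecule, the isoxazole `CC[c:3]1[n:8][o:9][c:1](CC)[c:2]1C`.

The step drawn here, read from left to right, is a 1,3-dipolar cycloaddition of a nitrile oxide to an alkyne.

Two bonds form, each between one end of the nitrile oxide and one end of the alkyne: C3-C2 is a new bond, and O9-C1 is a new bond. The drawing pairs O9 with the ethyl-bearing C1 and C3 with the methyl-bearing C2. These two bonds close a five-membered ring of C3, N8, O9, C1 and C2. The triple bond C3-N8 drops to a double bond in that ring, and the triple bond C2-C1 drops to a double bond. No link between two atoms is gone on the product side. The formal charges on N8 and O9 have no counterpart there, as the product is drawn neutral. C1, C2 and C3 each carry an alkyl group, and no ring carbon of the product bears a hydrogen.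

The class is one in which two molecules become one; a reaction energy here is the product side's energy less the reactant side's, taken between the separate, relaxed molecules of the two sides; the level is B3LYP-D3(BJ)/def2-SVP in the gas phase, for geometries and harmonic frequencies too. For this step the calculation gives a reaction energy of -79.5 kcal/mol in electronic energy and of -75.0 kcal/mol with zero-point energy: its correction is +4.5 kcal/mol. Every vibration keeps some energy even at absolute zero, its zero-point energy; where two molecules join, part of their translation and rotation turns into new vibrations, which add to the product side's zero-point energy. Across all classes, over 22,029 computed steps in which two molecules become one (none larger than 28 non-hydrogen atoms), the median correction is +4.5 kcal/mol, four in five from +3.4 kcal/mol to +5.6 kcal/mol; where no class is known, add 4.5 kcal/mol to the electronic reaction energy and keep a margin of 1.1 kcal/mol. That margin comes from the classes counted, most of them cycloadditions, and holds less often outside them. Counting this class alone, 231 steps give a median correction of +4.7 kcal/mol, four in five between +3.9 kcal/mol and +5.1 kcal/mol; this step's own correction lies inside that range. The class's rule gives a further step's reaction energy with zero-point energy as its electronic reaction energy plus 4.7 kcal/mol, give or take 0.8 kcal/mol (how far that range reaches from its median); neither margin says how accurate a reaction energy is at this level: each measures the spread of the correction. For this step the coarser estimate, -75.0 kcal/mol, meets the computed value to the tenth. With the class known, -79.5 kcal/mol plus 4.7 kcal/mol comes to -74.8 kcal/mol, which leaves 0.2 kcal/mol to the computed -75.0 kcal/mol, inside the class's margin of 0.8 kcal/mol; of the two the rule by the count of molecules lands nearer.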